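The bonds to make and break can be read from `COC[C:7]#[C:6][CH2:1][O:9][S@:8](C)=O>>COC[C:7](=[C:6]=[CH2:1])[S:8](C)(=O)=[O:9]`. C7-S8 forms and C1-O9 breaks. The step drawn here, read from left to right, is a [2,3] rearrangement of a propargyl sulfinate to an allenyl sulfone. The reactant is an open chain with a triple bond between C7 and C6. C7 bears a methoxymethyl group, and C6 is joined to the methylene carbon C1. C1 carries O9, the singly bonded oxygen that links it to S8. S8 bears a methyl group and a second, doubly bonded oxygen besides O9, and it is a stereocentre as drawn. The new carbon-sulfur bond puts S8 on C7, the alkyne carbon that does not bear C1. At the saddle point the reacting atoms form a ring of five atoms. In the product C7, C6 and C1 make up an allene: C6-C1 rises to a double bond, and C7-C6 is a double bond where the reactant has a triple bond. O9-S8 rises to a double bond, which gives S8 two doubly bonded oxygens, and C1 is now a terminal methylene end. Geometries from B3LYP-D3(BJ)/def2-SVP; on them electronic energies in the gas phase, barriers from the reactant at its lowest located minimum. At M06-2X/def2-TZVP this step's barrier is 28.5 kcal/mol, at ωB97M-V/def2-TZVP 24.9 kcal/mol: a move by -3.6 kcal/mol. In its class the 85 steps computed alike have a median move of -2.7 kcal/mol; eight of ten are found in the span from -3.8 kcal/mol to -1.9 kcal/mol: this step lies inside that span. The barrier at ωB97M-V/def2-TZVP of a next step computed alike is estimated by its barrier at M06-2X/def2-TZVP with the class's median added, give or take 1.1 kcal/mol: for eight of ten or more of the counted steps the allowance was enough. Left as they are, this step's two barriers are 3.6 kcal/mol apart; adding the median gives 25.8 kcal/mol and leaves 0.9 kcal/mol: within the allowance. This step belongs to the 85 steps counted.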